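Take only what the drawing gives: `C[Si:1]Cl.Brc1ccc([SiH3:4])cc1>>C[Si@H:1](Cl)[SiH2:4]c1ccc(Br)cc1`. Partner A is `C[Si:1]Cl`, which bears Si1, and partner B is `[SiH3:4]c1ccc(Br)cc1`, which bears Si4 and H4. Si1 carries a methyl group and a chlorine atom, and it bears no hydrogen. Si4 carries three hydrogens, H4 among them, and a benzene ring with bromine at the position opposite the silicon. The step drawn here, read from left to right, is an insertion of a silylene into the Si-H bond of a hydrosilane. The silylene in this step bears a chlorine atom on its silicon.

Which bonds have to change? Si1-Si4 forms, Si1-H4 forms and Si4-H4 breaks. The other two hydrogens stay on Si4. In the product, Si1 holds four different groups: methyl, chlorine, the former H4 and Si4. The drawing leaves the rest open, and a sceptic wants each point answered separately. Is there an intermediate on the way?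

The path runs in one stage. What does the saddle point look like, then? The optimised structure has Si1-Si4 at 2.40 Å and Si1-H4 at 1.71 Å and Si4-H4 at 1.73 Å at the transition state. A length means little until it is set beside the two ends of the path. What are the reference values? The calculation has Si4-H4 at 1.51 Å at the reactant end of the path, and then Si1-H4 at 1.49 Å at the product end of the path and Si1-Si4 at 2.35 Å.

How far has each bond really come? Lengths of different bonds are hard to compare, and a second measure is needed. For this, the bond orders are of Wiberg's kind, in the IAO basis and the charges are IAO charges, at B3LYP-D3(BJ)/def2-SVP. On that measure, Si1-Si4 stands at 65% of its change in bond order at the transition state. For the two bonds to the migrating hydrogen, Si1-H4 stands at 55% of its change in bond order, and Si4-H4 stands at 54% of its change in bond order. Put directly, at the transition state, Si1-H4 and Si4-H4 are about equally far along. Across the whole set, the three forming and breaking bonds have made 58% of their change in bond order on average at the transition state. Where between the two ends does this place the saddle point? In the calculation, this is a central transition state.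

Which pairing of frontier orbitals lies closer in energy? Here, the gap from the HOMO of partner A to the LUMO of partner B at B3LYP-D3(BJ)/def2-SVP, 5.4 eV, is larger than the gap from the HOMO of partner B to the LUMO of partner A at B3LYP-D3(BJ)/def2-SVP, 4.2 eV.

Now the question that the structures cannot touch: how high is the barrier? For the energies, here the level is ωB97M-V/def2-TZVP//B3LYP-D3(BJ)/def2-SVP in the gas phase, energies are told in electronic energy and a barrier is measured from the complex of the two partners, save where something else is named. How much does the answer depend on the method? In the calculation, the barrier in electronic energy above the complex of the two partners in the gas phase, always with the saddle point and the minima on both sides as optimised at B3LYP-D3(BJ)/def2-SVP, comes to 8.0 kcal/mol at B3LYP-D3(BJ)/def2-SVP, 8.5 kcal/mol at B3LYP/6-31G(d), 1.4 kcal/mol at PBE0-D3(BJ)/def2-TZVP, 6.0 kcal/mol at ωB97X-D/def2-SVP and 6.6 kcal/mol at ωB97M-V/def2-TZVP. Does a polar continuum around the molecules change the picture? For acetonitrile, at B3LYP-D3(BJ)/def2-SVP, in electronic energy, the SMD (solvation model based on density) continuum model of acetonitrile in place of the gas phase moves the barrier, counted from the complex of the two partners, by 0.7 kcal/mol: the two values count as about the same.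

Where does the step end? Its end point comes with a -39.8 kcal/mol reaction energy in electronic energy between the minima at the two ends of the path at ωB97M-V/def2-TZVP//B3LYP-D3(BJ)/def2-SVP in the gas phase.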